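The bonds to be broken in `C[C@@H]1[C@H](O)[CH2:5][O:3]1>>C[C@@H]1[C@H](O)[C-:5]=[O+:3]1.[H][H]` are C5-H5a and C5-H5b. H5a-H5b forms. This step is classed by the bonds that change in it: a hydrogen-hydrogen bond forms, two carbon-hydrogen bonds break and a carbon-oxygen single bond becomes a double bond; the other members are steps that start from one molecule, taken from two public data sets and computed anew, that share this pattern. Of a structure only the changing bonds, and which of them have an atom in common, decide on membership; 8 non-hydrogen atoms is the largest member's size. The reactant `C[C@H]1[O:3][CH2:5][C@H]1O` is a four-membered ring of one oxygen and three carbons. O3 is the ring oxygen: it is bonded to C5 on one side and, on the other, to a ring carbon that carries a methyl group and a hydrogen. C5 is the methylene carbon of the ring. Besides O3, it is bonded to the ring carbon that carries the hydroxyl group, and its other two substituents are H5a and H5b. Both atoms of the new molecule come from C5, and none comes from any other ring atom. At the saddle point, C5, H5a and H5b form a three-membered ring of reacting atoms, and O3 lies outside it. The step gives two species. `[H][H]` is the dihydrogen molecule made of H5a and H5b. In `C[C@H]1[O+:3]=[C-:5][C@H]1O`, O3-C5 rises to a double bond, C5 has lost both hydrogens and bears a formal negative charge, and O3 bears a formal positive charge. Measured from the minimum at the reactant end of the path, the two barriers share one level, B3LYP-D3(BJ)/def2-SVP in the gas phase, which also gave geometries and harmonic frequencies; in this class one molecule passes through the saddle point. At absolute zero the vibrations still hold energy, the zero-point energy; its change up to the saddle point corrects the electronic barrier. -6.6 kcal/mol: that is the correction of this step, whose barrier is 85.7 kcal/mol in electronic energy and 79.1 kcal/mol with zero-point energy. 64 steps of the class are counted: their median correction is -6.6 kcal/mol, and four of five run from -7.0 kcal/mol to -6.3 kcal/mol; this step's correction lies inside that range. Taking 6.6 kcal/mol off the electronic barrier of each of these steps gave the one with zero-point energy to within 0.4 kcal/mol in at least four cases in five: the margin to keep. For this step the median correction gives 79.1 kcal/mol, the computed barrier 79.1 kcal/mol: a gap of 0.0 kcal/mol, inside the margin.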